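`CC[CH:1]=[N+:7]=[N-:3].C[C:9]#[C:8]c1ncco1`

The bonds to be made, C1-C9 and N3-C8, can be read off the drawn reaction: `CC[CH:1]=[N+:7]=[N-:3].C[C:9]#[C:8]c1ncco1>>CC[C@H:1]1[N:7]=[N:3][C:8](c2ncco2)=[C:9]1C`. As drawn, from left to right, this step is a 1,3-dipolar cycloaddition of a diazo compound to an alkyne. The diazo compound `CC[CH:1]=[N+:7]=[N-:3]` has a three-carbon chain: C1 carries an ethyl group and one hydrogen and is double-bonded to N7, the central nitrogen with the formal positive charge, while N3, the end nitrogen, has the formal negative charge. The alkyne `C[C:9]#[C:8]c1ncco1` has a methyl group on C9 and, on C8, an oxazole ring attached through the ring carbon between its nitrogen and its oxygen. C1 bonds to the methyl-bearing alkyne carbon, and N3 bonds to the oxazole-bearing one. C1-N7 drops to a single bond, and C9-C8 drops to a double bond. The product `CC[C@H:1]1[N:7]=[N:3][C:8](c2ncco2)=[C:9]1C` has a new five-membered ring made of C1, N7, N3, C8 and C9. In that ring, C1 is a saturated carbon bearing the ethyl group and one hydrogen, and it is drawn as a stereocentre.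

Both barriers are electronic energies in the gas phase, counted from the complex of the two partners, on geometries from B3LYP-D3(BJ)/def2-SVP. This step's barrier reads 20.4 kcal/mol at M06-2X/def2-TZVP and 19.2 kcal/mol at ωB97M-V/def2-TZVP, a move by -1.2 kcal/mol. The moves of 54 steps computed alike in its class have the median -1.5 kcal/mol; eight of ten of those steps lie between -2.1 kcal/mol and -1.1 kcal/mol: this step lies inside that span. Take what M06-2X/def2-TZVP gives for the barrier of a next step computed alike, add the class's median, and the result estimates the ωB97M-V/def2-TZVP barrier within an allowance of 0.6 kcal/mol: it held in eight of ten or more of these steps. Left as they are, this step's two barriers are 1.2 kcal/mol apart; the class's median added gives a sum of 18.9 kcal/mol, 0.3 kcal/mol away: within the allowance. This step belongs to the 54 steps counted.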